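Straight from the drawing, the reacting atoms and their neighbours: in `CO[B:6]([CH2:9]/[CH:3]=[CH:1]/Cl)OC`, boron B6 carries two methoxy groups and the methylene carbon C9; C9 is joined to C3, and C3 is double-bonded to C1, which bears a chlorine. In `[O:4]=[CH:2]CF`, the carbonyl carbon C2 bears one hydrogen and a fluoromethyl group, and O4 is its oxygen. The whole step, labelled: `CO[B:6](OC)[CH2:9]/[CH:3]=[CH:1]/Cl.FC[CH:2]=[O:4]>>CO[B:6](OC)[O:4][C@H:2](CF)[C@H:1](Cl)[CH:3]=[CH2:9]`.

As drawn, from left to right, this step is an allylboration of an aldehyde.

The two molecules on the left become one on the right, `[CH2:9]=[CH:3][C@@H:1](Cl)[C@@H:2](CF)[O:4][B:6](OC)OC`, in which B6 is bonded to three oxygens: those of the two methoxy groups and O4. C1-C2 and B6-O4 are new bonds, and C9-B6 breaks. The chlorine-bearing carbon C1 is the one joined to C2, not the methylene end C9. O4-C2 drops to a single bond, C1-C3 drops to a single bond, and C3-C9 rises to a double bond. C9 is now the methylene end of a vinyl group on C1. C1 carries chlorine, hydrogen, C2 and C3; C2 carries O4, hydrogen, the fluoromethyl group and C1. Both are drawn as stereocentres in the product.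

Both levels are run on one set of geometries, from B3LYP-D3(BJ)/def2-SVP; electronic energies in the gas phase are used throughout; a reaction energy is the difference between the separate, relaxed molecules of the two sides.

For this step the calculation gives a reaction energy of -49.4 kcal/mol at B3LYP-D3(BJ)/def2-SVP and of -46.1 kcal/mol at ωB97M-V/def2-TZVP: the reaction energy shifts by +3.3 kcal/mol.

Within the class, over 98 counted steps, the same change of level shifts the reaction energy by +2.0 kcal/mol in the median, by +0.6 kcal/mol to +2.9 kcal/mol in eight of ten; this step is among those counted and lies over that span.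

Given a further step of the class, the class's rule gives its reaction energy at ωB97M-V/def2-TZVP as the one at B3LYP-D3(BJ)/def2-SVP plus 2.0 kcal/mol, allowing 1.4 kcal/mol, that span's farthest reach from its median; the margin is on the shift between the two levels alone, not on how accurate either level is.

For this step the rule yields -49.4 kcal/mol plus 2.0 kcal/mol, that is -47.4 kcal/mol; the calculation at ωB97M-V/def2-TZVP has -46.1 kcal/mol, 1.3 kcal/mol away, inside the margin; since the margin is the span's longer side, a step beyond the end nearer the median can still lie inside it.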